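The reactant `C=[C:3]=[C:4](O)[C:8](N)(O)[OH:5]` carries an allene at one end and a saturated carbon at the other. C3 is the central allene carbon, joined on one side to a terminal methylene group and on the other to C4. C4 bears a hydroxyl group and is linked to C8. C8 holds three heteroatom groups: an amino group, one hydroxyl group that stays where it is, and the hydroxyl group whose oxygen is O5. In the product `C=[C:3]([OH:5])/[C:4](O)=[C:8](\N)O` that hydroxyl group sits on C3. As drawn, C8-O5 breaks and C3-O5 forms. C4-C3 drops to a single bond, and C4-C8 rises to a double bond. The reacting atoms C3, C4, C8 and O5 make up a ring of four atoms at the transition state.

From the structures alone, the forecaster reasoned that the amino group and the remaining hydroxyl group on C8 would assist the loosening of the bond to O5 through their lone pairs. It reasoned that C8 would take on cationic character while O5 would carry partial negative charge. The old bond was therefore expected to stretch before the new one shortens. The forecaster pictured a path in two stages, a stage of loosening and then a stage in which the oxygen would swing over and close onto C3. The saddle point should, in the forecaster's view, lie midway between the two ends. The forecaster thought that shifts of this kind are costly, but it expected the donor groups on C8 and the release at the allene to bring the barrier down.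

Two conventions are needed for the walk along the path. For the energies, the level is B3LYP-D3(BJ)/def2-SVP in the gas phase and the energies are given in electronic energy, unless something else is named; a barrier is counted from the minimum at the reactant end of the path. For the bonds, the charges are IAO charges and the bond orders are of Wiberg's kind, in the IAO basis.

What to look at near the reactant end is the position of O5 between its two carbon partners: at 26% of the stretch of the path in which the bonds change the electronic energy at B3LYP-D3(BJ)/def2-SVP in the gas phase is 37.3 kcal/mol above the minimum at the reactant end of the path, with C3-O5 at 2.12 Å (bond order 0.11), C8-O5 at 1.71 Å (0.70). The next thing to look at is the place of the saddle point on the way. In the calculation, the transition state comes at 56% of the stretch of the path in which the bonds change. On that position, the blind forecast that the transition state would be central holds: judged by how far the bond changes have come, the transition state is central. The top of the path stands at a barrier in electronic energy above the minimum at the reactant end of the path at B3LYP-D3(BJ)/def2-SVP in the gas phase that comes to 59.1 kcal/mol. A single-point energy on the same geometries yields a barrier in electronic energy above the minimum at the reactant end of the path at ωB97M-V/def2-TZVP//B3LYP-D3(BJ)/def2-SVP in the gas phase that comes to 63.2 kcal/mol. The blind forecast of 30.0 kcal/mol for the barrier in electronic energy above the minimum at the reactant end of the path at B3LYP-D3(BJ)/def2-SVP in the gas phase came out 29.1 kcal/mol too low.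

How do the two bonds to O5 stand relative to each other? For the old bond, C8-O5 is half changed at 47% of the stretch of the path in which the bonds change, and for the new one, C3-O5 is half changed at 58% of that stretch. As to the sequence, the blind forecast that C8-O5 would change before C3-O5 along the path has the numbers leaning its way: they put C8-O5 ahead, though not by enough on every measure for a firm call. Concerning the profile of the path as a whole, the forecast that the path would run in two stages does not hold: the path has a single stage.

What remains is the product end, where O5 is again to be located between C3 and C8: at 100% of the stretch of the path in which the bonds change the electronic energy at B3LYP-D3(BJ)/def2-SVP in the gas phase is 25.4 kcal/mol above the minimum at the reactant end of the path, with C3-O5 at 1.43 Å (bond order 0.96), C8-O5 at 2.35 Å (0.04).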